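Look at the ether `[CH2:5]=[CH:3][CH2:11][O:8][c:2]1cc[cH:9][c:4](OC(C)=O)[cH:10]1` before you think about any energy. What sits on the reacting atoms? The ring carbon C2 carries the oxygen O8, and O8 carries an allyl chain, C11, C3 and C5. Next to C2 in the ring stands C10, which bears a hydrogen. On the other side of C10 stands C4, which carries the acetate group through its oxygen. Now read the product `[CH2:11]=[CH:3][CH2:5][C@@H:10]1[C:2](=[O:8])C=C[CH:9]=[C:4]1OC(C)=O`. The bond C10-C5 forms and the bond O8-C11 breaks. C2-O8 rises to a double bond, and so does C11-C3, while C3-C5 drops to a single bond. C10 ends with four single bonds. At the transition state six of the labelled atoms form a ring, in the boat shape.

How high would you put the barrier from the structures alone? The forecaster reasoned that the main cost should be the loss of the benzene ring's stabilisation, and that this cost should place the dienone above the ether. It reasoned that the same cost should push the barrier above that of an aliphatic shift of this type. The forecaster expected the boat to cost extra over a chair. It thought that landing the allyl group between two oxygen-bearing carbons would add a little, and that the acetate oxygen would help the new double bond without offsetting the loss.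

Now you need a convention: unless something else is named, an energy here is an electronic energy at ωB97M-V/def2-TZVP on geometries from B3LYP-D3(BJ)/def2-SVP in the gas phase, and a barrier is counted from the reactant at its lowest located minimum. For this saddle point the calculation gives a 43.5 kcal/mol barrier in electronic energy above the reactant at its lowest located minimum at ωB97M-V/def2-TZVP//B3LYP-D3(BJ)/def2-SVP in the gas phase. On the height of the climb, the blind forecast of 38.0 kcal/mol for the barrier in electronic energy above the reactant at its lowest located minimum at ωB97M-V/def2-TZVP//B3LYP-D3(BJ)/def2-SVP in the gas phase came out 5.5 kcal/mol too low. The blind forecast of 5.0 kcal/mol for the reaction energy in electronic energy between the separate, relaxed molecules of the two sides at ωB97M-V/def2-TZVP//B3LYP-D3(BJ)/def2-SVP in the gas phase came out 2.0 kcal/mol too low, which counts as a hit.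

Is that the only number you can call the barrier? Walk through the kinds of energy. With vibrations at their lowest level included, going from electronic energy to electronic energy with zero-point energy at B3LYP-D3(BJ)/def2-SVP in the gas phase lowers the barrier, counted from the reactant at its lowest located minimum, by 1.9 kcal/mol. One kind further on, going from electronic energy to enthalpy at B3LYP-D3(BJ)/def2-SVP in the gas phase lowers the barrier, counted from the reactant at its lowest located minimum, by 2.1 kcal/mol. Then comes the free energy: going from electronic energy to free energy (harmonic, 1 atm) at B3LYP-D3(BJ)/def2-SVP in the gas phase moves the barrier, counted from the reactant at its lowest located minimum, by 0.7 kcal/mol, which counts as about the same. With the soft vibrations treated differently, going from electronic energy to free energy (low modes after Grimme, 1 atm) at B3LYP-D3(BJ)/def2-SVP in the gas phase lowers the barrier, counted from the reactant at its lowest located minimum, by 1.4 kcal/mol. What about the standard state? For dissolved species a free energy is referred by convention to a concentration of one mole per litre, where a gas is referred to one atmosphere of pressure. Referred to that concentration, the step has a 42.8 kcal/mol barrier in free energy (harmonic, 1 M) above the reactant at its lowest located minimum at ωB97M-V/def2-TZVP//B3LYP-D3(BJ)/def2-SVP in the gas phase.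

From where do you count? The path itself ends in a minimum on the ether's side, and from there you find a 43.5 kcal/mol barrier in electronic energy above the minimum at the reactant end of the path at ωB97M-V/def2-TZVP//B3LYP-D3(BJ)/def2-SVP in the gas phase.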